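The groups next to the reacting atoms can be read off the reaction as drawn: `COC(=O)C[N+:9](=[CH2:7])[O-:8].N#CC[N:3]=[CH2:5]>>COC(=O)C[N:9]1[CH2:7][CH2:5][N:3](CC#N)[O:8]1`. Partner A is `[CH2:7]=[N+:9]([O-:8])CC(=O)OC`, which bears C7, O8 and N9, and partner B is `[CH2:5]=[N:3]CC#N`, which bears N3 and C5. In partner A, N9 carries a formal positive charge and O8 a formal negative one; N9 also bears a methylene group attached to the methyl ester, and C7 is a methylene end with no substituent. In partner B, N3 bears the cyanomethyl group, and C5 is again a methylene end.

As drawn, from left to right, this step is a 1,3-dipolar cycloaddition of a nitrone to an imine. This way round is one of two ways in which these two partners could add; calculation alone does not settle which way such partners take in an experiment.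

Two bonds form, C7-C5 and O8-N3. The C7-N9 double bond drops to a single bond, and so does the C5-N3 double bond. The product holds a ring of five atoms, in which O8 is bonded to both N9 and N3, and the ester and cyano groups stay outside the ring. Several questions are open from here. Do C7-C5 and O8-N3 form in one stage or in separate stages? What do the two distances look like at the saddle point? How high is the barrier, and where does the step end?

Along the path the bonds change in one stage. The calculation locates an endo transition state, in which the reacting atoms form a ring of five atoms, and the saddle point has a single imaginary frequency of 392i cm-1. The optimised structure has 1.83 Å for C7-C5 and 2.27 Å for O8-N3 at the transition state. For comparison, the path ends with a C7-C5 distance of 1.54 Å at the product end of the path and an O8-N3 distance of 1.48 Å.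

Bond orders are Wiberg bond orders in the IAO basis and charges are IAO charges, at B3LYP-D3(BJ)/def2-SVP. With that convention in hand, which of the two new bonds has come further? The bond order of O8-N3 at the transition state, 0.31, is smaller than that of C7-C5, 0.61. Bond by bond, C7-C5 has made 62% of its change in bond order at the transition state, and O8-N3 has made 34% of its change in bond order. Along the path O8-N3 lags behind C7-C5. The step has a synchronicity of 0.71 at the transition state, and the saddle point is central.

How high does the step climb? Unless something else is named, an energy here is a free energy (harmonic, 1 atm) at ωB97M-V/def2-TZVP on geometries from B3LYP-D3(BJ)/def2-SVP in the gas phase and a barrier is counted from the complex of the two partners. The calculation assigns it a 32.0 kcal/mol barrier in free energy (harmonic, 1 atm) above the complex of the two partners at ωB97M-V/def2-TZVP//B3LYP-D3(BJ)/def2-SVP in the gas phase.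

What does it cost, in electronic energy, to bend each partner into its shape at the saddle point? The electronic distortion energy of partner B at B3LYP-D3(BJ)/def2-SVP in the gas phase, 17.7 kcal/mol, is smaller than that of partner A, 19.2 kcal/mol. The 19.2 kcal/mol of electronic energy to distort partner A, the 17.7 kcal/mol of electronic energy to distort partner B and the electronic interaction energy of -26.7 kcal/mol between them add up to the barrier of 10.2 kcal/mol in electronic energy above the separated molecules at B3LYP-D3(BJ)/def2-SVP in the gas phase.

And where does the step end? The path closes with a reaction energy of 12.8 kcal/mol in free energy (harmonic, 1 atm) between the minima at the two ends of the path at ωB97M-V/def2-TZVP//B3LYP-D3(BJ)/def2-SVP in the gas phase.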